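Start from the drawings. The diene `Cl[C:6]1=[CH:3]CC[CH:7]=[CH:9]1` is a six-membered ring whose diene unit runs C3, C6, C9, C7; chlorine sits on C6, an inner carbon, and the two ends C3 and C7 each carry one hydrogen and are tied to each other through the two ring methylenes. The alkene `[CH2:5]=[CH:2]C(N)=O` has the primary amide group on C2, while C5 is a plain methylene end. With labels, the step is `Cl[C:6]1=[CH:3]CC[CH:7]=[CH:9]1.NC(=O)[CH:2]=[CH2:5]>>NC(=O)[C@@H:2]1[C@H:3]2CC[C@H:7]([CH:9]=[C:6]2Cl)[CH2:5]1`.

Two bonds form: C3-C2 is a new bond, and C7-C5 is a new bond. C3-C6, C9-C7 and C2-C5 each drop to a single bond, and C6-C9 rises to a double bond that still bears the chlorine. So the amide-bearing C2 ends up next to C3, the diene end beside the chlorinated carbon. The product `NC(=O)[C@H]1C[C@H]2C=C(Cl)[C@@H]1CC2` is bicyclic. At the saddle point the reacting atoms form a ring of six atoms; the diene is s-cis and the approach is endo.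

Note to self on conventions: what follows is electronic energy at B3LYP-D3(BJ)/def2-SVP in the gas phase wherever nothing else is named, with each barrier counted from the separated molecules. The saddle point and the minima on both sides were optimised at that level only; every other level is a single point on those geometries.

Questions to keep open. How high is the barrier? What does going to each of the other levels do to it? What is the share of the dispersion term?

Dispersion term: at B3LYP-D3(BJ)/def2-SVP, in electronic energy, the D3(BJ) dispersion term lowers the barrier, counted from the separated molecules, by 12.2 kcal/mol. Other basis set, same functional: in electronic energy in the gas phase, the change from B3LYP-D3(BJ)/def2-SVP to B3LYP-D3(BJ)/6-31G(d)//B3LYP-D3(BJ)/def2-SVP moves the barrier, counted from the separated molecules, by 0.4 kcal/mol, which counts as about the same. Next level: in electronic energy in the gas phase, the change from B3LYP-D3(BJ)/def2-SVP to M06-2X/def2-TZVP//B3LYP-D3(BJ)/def2-SVP raises the barrier, counted from the separated molecules, by 6.4 kcal/mol. The remaining level: in electronic energy in the gas phase, the change from B3LYP-D3(BJ)/def2-SVP to ωB97X-D/def2-SVP//B3LYP-D3(BJ)/def2-SVP raises the barrier, counted from the separated molecules, by 5.3 kcal/mol.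

Now the barriers themselves, for this one saddle point: on the geometries optimised at B3LYP-D3(BJ)/def2-SVP, the saddle point's and those of the minima on both sides, the barrier in electronic energy above the separated molecules in the gas phase comes to 10.7 kcal/mol at B3LYP-D3(BJ)/def2-SVP, 23.0 kcal/mol at B3LYP/def2-SVP, 11.1 kcal/mol at B3LYP-D3(BJ)/6-31G(d), 17.2 kcal/mol at M06-2X/def2-TZVP and 16.0 kcal/mol at ωB97X-D/def2-SVP.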